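`CC[CH:1]=[N+:7]=[N-:3].COC(OC)[C:9]#[CH:5]`

I start with the one position that varies: the group on C9. Four groups are tried there: dimethoxymethyl, 1,3-dioxolan-2-yl, oxazol-2-yl and difluoromethyl. I draw one member whole and read the others from it. Here is the dimethoxymethyl member: `CC[CH:1]=[N+:7]=[N-:3].COC(OC)[C:9]#[CH:5]>>CC[C@@H:1]1[N:7]=[N:3][C:9](C(OC)OC)=[CH:5]1`.

One partner is `CCC=[N+]=[N-]`, and it stays the same in all four members. The alkyne is what changes: `C#CC(OC)OC`, `C#CC1OCCO1`, `C#Cc1ncco1` and `C#CC(F)F`.

What do the four share? Two bonds form: C1-C5 and N3-C9. C1 meets the terminal carbon C5, and N3 meets C9. C1-N7 drops to a single bond. C5-C9 goes from triple to double as drawn. At the transition state, C1, N7, N3, C9 and C5 make a ring of five atoms in every member.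

Where does the change sit? Directly on C9, a reacting atom. C5 carries its hydrogen in each member.

Now I group the members as drawn. In three of them the atom bound to the alkyne is a saturated carbon with one hydrogen and two heteroatoms. In the dimethoxymethyl and 1,3-dioxolan-2-yl members those two atoms are oxygens, and the 1,3-dioxolan-2-yl group ties them into a five-membered ring. In the difluoromethyl member they are fluorines. The oxazol-2-yl member forms a group of its own: the attached carbon has no hydrogen, lies in a five-membered ring, and stands between an oxygen and a nitrogen, with a double bond to that nitrogen.

So my questions are clear. How high is the climb in each member? What else changes from member to member along with it? Is it the reaction energy, the new bonds, or a charge?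

I need energies now. Energies are given in electronic energy at ωB97M-V/def2-TZVP//B3LYP-D3(BJ)/def2-SVP in the gas phase and a barrier is counted from the complex of the two partners, unless something else is named.

Taking two members side by side, the barrier in electronic energy above the complex of the two partners at ωB97M-V/def2-TZVP//B3LYP-D3(BJ)/def2-SVP in the gas phase for the difluoromethyl member, 13.8 kcal/mol, is lower than that for the oxazol-2-yl member, 15.0 kcal/mol. A further number is a barrier of 16.3 kcal/mol in electronic energy above the complex of the two partners at ωB97M-V/def2-TZVP//B3LYP-D3(BJ)/def2-SVP in the gas phase for the 1,3-dioxolan-2-yl member. The remaining member has a barrier of 17.3 kcal/mol in electronic energy above the complex of the two partners at ωB97M-V/def2-TZVP//B3LYP-D3(BJ)/def2-SVP in the gas phase for the dimethoxymethyl member. Across the four I note a range of 3.5 kcal/mol between the lowest and the highest value of the barrier in electronic energy above the complex of the two partners at ωB97M-V/def2-TZVP//B3LYP-D3(BJ)/def2-SVP in the gas phase in the series.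

Now the reaction energies. I take a reaction energy for the difluoromethyl member of -58.8 kcal/mol in electronic energy between the minima at the two ends of the path at ωB97M-V/def2-TZVP//B3LYP-D3(BJ)/def2-SVP in the gas phase. Beside it I put a reaction energy for the oxazol-2-yl member of -57.9 kcal/mol in electronic energy between the minima at the two ends of the path at ωB97M-V/def2-TZVP//B3LYP-D3(BJ)/def2-SVP in the gas phase. Then comes a reaction energy for the 1,3-dioxolan-2-yl member of -57.4 kcal/mol in electronic energy between the minima at the two ends of the path at ωB97M-V/def2-TZVP//B3LYP-D3(BJ)/def2-SVP in the gas phase. The remaining member has a reaction energy for the dimethoxymethyl member of -54.5 kcal/mol in electronic energy between the minima at the two ends of the path at ωB97M-V/def2-TZVP//B3LYP-D3(BJ)/def2-SVP in the gas phase. Does the reaction energy go along with the barrier here?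

Among the four members, in every pair that differs in both, the lower barrier in electronic energy above the complex of the two partners at ωB97M-V/def2-TZVP//B3LYP-D3(BJ)/def2-SVP in the gas phase goes with the lower reaction energy between the minima at the two ends of the path; in two further pairs the barrier differs though the reaction energy does not.

Now I go to the transition state itself. How long are the new bonds there? In rising order of the length of C1-C5 at the transition state: the oxazol-2-yl member, 2.16 Å; the difluoromethyl member, 2.23 Å, and the 1,3-dioxolan-2-yl member, 2.24 Å, and the dimethoxymethyl member, 2.24 Å, about the same. I look at the other new bond. In rising order of the length of N3-C9 at the transition state: the dimethoxymethyl member, 2.37 Å, and the 1,3-dioxolan-2-yl member, 2.38 Å, and the difluoromethyl member, 2.40 Å, about the same; the oxazol-2-yl member, 2.54 Å.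

I want the electronic side as well. Charges are IAO charges and bond orders are Wiberg bond orders in the IAO basis, at B3LYP-D3(BJ)/def2-SVP. Which new bond has come further in the oxazol-2-yl member? C1-C5 is further along than N3-C9 at the transition state of the oxazol-2-yl member. Where on the path does the saddle point stand? The transition state is early in all four members.

Now the charges on the two carbons of the alkyne. I take C9, the carbon with the group. In rising order of the charge on C9 at the transition state: the 1,3-dioxolan-2-yl member, -0.11 e, and the difluoromethyl member, -0.11 e, about the same; the dimethoxymethyl member, -0.08 e, and the oxazol-2-yl member, -0.08 e, about the same. Then I take its neighbour, the terminal carbon. In rising order of the charge on C5 at the transition state: the 1,3-dioxolan-2-yl member, -0.24 e, and the dimethoxymethyl member, -0.23 e, about the same; the difluoromethyl member, -0.20 e, and the oxazol-2-yl member, -0.20 e, about the same. Does the charge on C5 at the transition state go along with the barrier here?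

Among the four members, in every pair that differs in both, the lower barrier in electronic energy above the complex of the two partners at ωB97M-V/def2-TZVP//B3LYP-D3(BJ)/def2-SVP in the gas phase goes with the less negative charge on C5 at the transition state; in one further pair the barrier differs though that charge does not.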